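Question: what does the step `C[C@@H:1](CO)[NH:6][CH:3]=[O:7]>>[H]/[N:6]=[CH:3]/[O:7][C@@H:1](C)CO` do to its bonds, what barrier does it have in each of two calculations on one set of geometries, and what allowance does that give for a next step of its class?

C1-O7 has to be made and C1-N6 has to be broken, while N6-C3 rises to a double bond and C3-O7 drops to a single bond. The steps of one class all share one pattern of changing bonds between the same elements; in this step a carbon-oxygen bond forms, a carbon-nitrogen bond breaks, a carbon-nitrogen single bond becomes a double bond and a carbon-oxygen double bond becomes a single bond; the members are steps that start from one molecule, taken from two public data sets and computed anew. The sorting looks at the changing bonds and at which of them share an atom, at nothing beyond in the molecule; the members hold up to 10 non-hydrogen atoms.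

The reactant is a secondary formamide. Its nitrogen N6 carries one hydrogen and two carbons: the formyl carbon C3, which bears a hydrogen and the carbonyl oxygen O7, and the stereocentre C1, which bears a methyl group, a hydroxymethyl group and a hydrogen. The oxygen that takes up C1 is the carbonyl oxygen O7 of the same formamide unit, and C1 passes from one end of the chain N6, C3, O7 to the other. At the saddle point the reacting atoms C1, N6, C3 and O7 form a ring of four atoms. The product is a formimidate: in the new C1-O7 bond, O7 joins C1 to C3, and N6 now bears its hydrogen and the double bond to C3.

Barriers from the minimum at the reactant end of the path, in electronic energy, in the gas phase, on geometries optimised at B3LYP-D3(BJ)/def2-SVP. At B3LYP-D3(BJ)/def2-SVP this step's barrier is 68.7 kcal/mol, at ωB97M-V/def2-TZVP 70.3 kcal/mol: a move by +1.6 kcal/mol. In its class, 122 steps computed alike, the same change comes to -1.3 kcal/mol in the median and to between -2.6 kcal/mol and +2.0 kcal/mol in eight of ten: this step lies inside that span. A median move of -1.3 kcal/mol is less than the scatter around it: the allowance counts for more than the median; take the barrier at B3LYP-D3(BJ)/def2-SVP of a next step computed alike and add the median of its class; the barrier at ωB97M-V/def2-TZVP should lie within 3.3 kcal/mol of that: in the class itself that held for eight of ten or more of the steps. If nothing is added, this step's barrier at B3LYP-D3(BJ)/def2-SVP is 1.6 kcal/mol off the one at ωB97M-V/def2-TZVP; the class's median added gives a sum of 67.4 kcal/mol, 2.9 kcal/mol away: within the allowance; on this step the median added makes the miss larger, not smaller. This step is itself among the 122 steps counted.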